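Look at what sits on the reacting atoms in `O[C@@H]1[C@H:6]([OH:1])[C@@H:8]1[CH3:9]>>O[C@H]([CH:6]=[O:1])[CH:8]=[CH2:9].[H][H]`: the carbons C6 and C8 belong to a cyclopropane ring, C6 bears the hydroxyl group O1-H1, and C8 bears the methyl group whose carbon is C9. The class of this step gathers steps that start from one molecule, drawn from two public data sets and recomputed alike, in each of which, as here, a hydrogen-hydrogen bond forms, a carbon-carbon bond breaks, a carbon-hydrogen bond breaks, a hydrogen-oxygen bond breaks, a carbon-carbon single bond becomes a double bond and a carbon-oxygen single bond becomes a double bond. For the class it counts which bonds change and which of them share an atom, nothing else in the molecule; no member has more than 8 non-hydrogen atoms. What else is in the molecule? The third ring carbon, unlabelled, is bonded to both C6 and C8 and carries a hydroxyl group of its own, and each of the three ring carbons bears one hydrogen. Which bonds do you have to follow in `[CH3:9][C@H:8]1[C@@H:6]([OH:1])[C@H]1O`? C8-C6 breaks and opens the ring, C9-H9 breaks on the methyl group, and O1-H1 breaks on the hydroxyl group of C6. Where do the two hydrogens go? They leave as one molecule, held by the new bond H9-H1. C6-O1 rises to a double bond, and C9-C8 rises to a double bond. At the saddle point the reacting atoms H1, H9, C9, C8, C6 and O1 form a ring of six atoms. And what do you have in the end? You have dihydrogen, `[H][H]`, and the open chain `[CH2:9]=[CH:8][C@H](O)[CH:6]=[O:1]`, whose unlabelled carbon now carries an aldehyde group built on C6 and a vinyl group built on C8 and C9. Electronic energies in the gas phase, barriers from the minimum at the reactant end of the path; both levels on geometries from B3LYP-D3(BJ)/def2-SVP. Between B3LYP-D3(BJ)/def2-SVP and ωB97M-V/def2-TZVP this step's barrier moves by +7.5 kcal/mol: from 51.8 kcal/mol to 59.3 kcal/mol. In its class, 42 steps computed alike, the same change comes to +9.6 kcal/mol in the median and to between +7.9 kcal/mol and +10.5 kcal/mol in eight of ten: this step lies under the lower end of that span. In eight of ten or more of these steps the class's median, added to the barrier at B3LYP-D3(BJ)/def2-SVP, gave the barrier at ωB97M-V/def2-TZVP to within 1.7 kcal/mol: on a next step of the class computed alike allow for that much. Left as it stands, this step's 51.8 kcal/mol at B3LYP-D3(BJ)/def2-SVP lies 7.5 kcal/mol from its barrier at ωB97M-V/def2-TZVP; adding the median gives 61.4 kcal/mol and leaves 2.1 kcal/mol: outside the allowance. This step is itself among the 42 steps counted.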